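Notes to self on this one: structures, then numbers.

One reactant is `CC(=O)/[CH:1]=[N+:6](/C)[O-:7]`. C1 carries one hydrogen and an acetyl group, so the carbonyl carbon of that acetyl group is the direct neighbour of C1. C1 is double-bonded to N6. N6 carries a methyl group and O7; the formal plus charge is on N6 and the formal minus charge is on O7. That makes this a nitrone with the acetyl group on its carbon end.

The other reactant is `C[C:8]#[C:3]CO`, an alkyne with the triple bond between C3 and C8. Neither alkyne carbon has a hydrogen: C8 carries a methyl group and C3 carries a hydroxymethyl group.

The product is `CC(=O)[C@H:1]1[N:6](C)[O:7][C:8](C)=[C:3]1CO`. Walk round its ring: C1, N6, O7, C8, C3 and back to C1, five atoms, with a double bond between C8 and C3.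

Reading across the arrow, two bonds form: C1-C3 and O7-C8. The pairing is specific: the carbon with the acetyl group joins the alkyne carbon with the hydroxymethyl group, and O7 joins the alkyne carbon with the methyl group. In the same step, C1-N6 drops to a single bond and C3-C8 drops to a double bond. The formal charges on N6 and O7 are gone in the product as drawn, and N6 has three single bonds, to C1, O7 and its methyl group.

Count the bonds at C3 in the product: a double bond to C8, a single bond to the hydroxymethyl carbon, and the new bond to C1. C8 likewise has a double bond to C3, a single bond to its methyl group, and the new bond to O7. C1 ends up with four different neighbours: hydrogen, the acetyl group, N6 and C3. It is a stereocentre in the product as drawn.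

At the saddle point the reacting atoms form a ring of five atoms, and the carbonyl of the acetyl group is s-trans to the reacting C1-N6 double bond.

How high is that saddle point?

Energies are electronic, at B3LYP-D3(BJ)/def2-SVP; the barrier is counted from the complex of the two partners; each number in a solvent rests on single points at the gas-phase geometries and is set against the gas phase; 0.5 kcal/mol or less counts as about the same.

For this step the calculation gives a barrier of 15.3 kcal/mol in the gas phase.

Acetonitrile raises the barrier by 1.8 kcal/mol in the conductor-like model and raises it by 2.2 kcal/mol in SMD.

Toluene raises the barrier by 1.0 kcal/mol in the conductor-like model and raises it by 1.3 kcal/mol in SMD.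

Acetonitrile leaves the barrier 0.8 kcal/mol above where toluene leaves it, both in the conductor-like model.

The charges are IAO charges.

The labelled atoms are C1, N6 and O7 of the nitrone and C3 and C8 of the alkyne; at them C1-C3 and O7-C8 form, C1-N6 drops to a single bond and C3-C8 drops to a double bond.

At the transition state the labelled atoms bear 0.24 e less charge, signs aside, than at the reactant end of the path.

In every 100 steps computed alike whose labelled atoms bear over 0.10 e less charge, signs aside, at the transition state, acetonitrile in the conductor-like model lowers the barrier in 31, raises it in 33 and leaves it about the same in 36: this step belongs to the 33 with the higher barrier; in SMD acetonitrile raises this step's barrier.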